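`COc1cccc([C:1]2=[CH:7][C@@H:3]3O[C@H:8]2[CH:4]=[CH:2]3)c1`

Notes on this one. C1 carries an aryl group and no hydrogen: a phenyl ring with a methoxy group meta to the point of attachment. C1 is double-bonded to C7 and singly bonded to C8. C3 and C8 are the two bridgehead carbons, each with one hydrogen, and a single oxygen atom links them. C7, C2 and C4 each carry one hydrogen as well. The step as drawn: `COc1cccc([C:1]2=[CH:7][C@@H:3]3O[C@H:8]2[CH:4]=[CH:2]3)c1>>COc1cccc(-[c:1]2[cH:7][cH:3]o[cH:8]2)c1.[CH:2]#[CH:4]`. The step drawn here, read from left to right, is a retro-Diels-Alder loss of an alkyne from a 7-oxanorbornadiene to a furan.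

The left side is one molecule, `COc1cccc([C:1]2=[CH:7][C@H:3]3[CH:2]=[CH:4][C@@H:8]2O3)c1`, a bicycle with three bridges running between C3 and C8: the oxygen, the two-carbon bridge of C7 and C1, and the two-carbon bridge of C2 and C4. The right side is two molecules. One is `COc1cccc(-[c:1]2[cH:7][cH:3]o[cH:8]2)c1`, a furan, which is a five-membered ring of four carbons and one oxygen. Its aryl group is on C1, a ring carbon with C7 and C8 as neighbours and no bond to the oxygen. The other is `[CH:2]#[CH:4]`, acetylene, made of C2 and C4 with their hydrogens.

Two bonds break: C3-C2 and C8-C4. These are the two links that tie the C2 and C4 bridge to the bridgeheads, and with both gone that unit is a separate molecule. No new bond appears between atoms that were unbonded on the left. In a Kekulé drawing of the furan, C7-C1 drops to a single bond, C3-C7 rises to a double bond, and C1-C8 rises to a double bond. C4-C2 goes from a double bond to a triple bond.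

The geometries come from B3LYP-D3(BJ)/def2-SVP and stay the same at both levels; the energies are electronic, in the gas phase; each reaction energy is taken between the separate, relaxed molecules of the two sides. At M06-2X/def2-TZVP this step's reaction energy is 12.7 kcal/mol; at ωB97M-V/def2-TZVP it is 16.6 kcal/mol; the shift is +3.9 kcal/mol. For this class (242 counted steps), the shift has a median of +4.5 kcal/mol, eight of ten from +3.7 kcal/mol to +5.5 kcal/mol; this step is among those counted and lies inside that span. On a further step of the class, the estimate of the reaction energy at ωB97M-V/def2-TZVP is the value at M06-2X/def2-TZVP plus 4.5 kcal/mol, with a margin of 1.0 kcal/mol (how far the span above reaches from its median); that margin is on the change of level alone. Applied to this step, the rule turns 12.7 kcal/mol into 17.2 kcal/mol (plus 4.5 kcal/mol); the calculation at ωB97M-V/def2-TZVP has 16.6 kcal/mol; 0.6 kcal/mol apart, inside the margin.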